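Each carbon of the triple bond in `C[C:5]#[C:4]C`, C4 as well as C5, bears one methyl group, and these two methyl groups are the sole substituents of the alkyne. In `Fc1c(F)c(F)c([S:1][OH:7])c(F)c1F`, S1 stands between a ring and a hydroxyl group: the ring is a benzene ring with fluorine on each of its five remaining positions, and the hydroxyl group consists of O7 and H7. Sulfur carries two neighbours, O7 and a ring carbon, and H7 is the sole hydrogen of this molecule. The reaction as drawn is `C[C:5]#[C:4]C.Fc1c(F)c(F)c([S:1][OH:7])c(F)c1F>>C/[CH:5]=[C:4](\C)[S@:1](c1c(F)c(F)c(F)c(F)c1F)=[O:7]`. As drawn, from left to right, this step is a syn addition of a sulfenic acid to an alkyne over five centres, giving the vinyl sulfoxide. Reading the two sides against each other, C5-H7 forms, C4-S1 forms and O7-H7 breaks. On the product side C4 carries S1 and one methyl group, C5 carries the former H7 and the other methyl group, C4 and C5 are joined by a double bond, and O7 stays on S1, now joined to it by a double bond. H7 thus moves from O7 to C5, and S1 gains C4 as a third neighbour.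

For the energies along the path, unless something else is named, barriers are counted from the complex of the two partners and given in electronic energy, in the gas phase, at B3LYP-D3(BJ)/def2-SVP. For the bonds, charges are IAO charges and bond orders are Wiberg bond orders in the IAO basis. Three bonds are the ones to watch along the path: C5-H7, C4-S1 and O7-H7. Once 1% of the stretch of the path in which the bonds change lies behind, the electronic energy at B3LYP-D3(BJ)/def2-SVP in the gas phase has come to 11.5 kcal/mol above the complex of the two partners; C5-H7 measures 1.90 Å (bond order 0.07), C4-S1 measures 2.80 Å (0.05), O7-H7 measures 0.99 Å (0.78).

Where along this stretch does the transition state lie? The transition state comes at 39% of the stretch of the path in which the bonds change. How far have the bond changes come by then? Judged by how far the bond changes have come at the transition state, 43% on average (under 40% early, over 60% late), the transition state is central; the per cent of the stretch says where it lies on the way, which is another measure. How high does the saddle point stand? The calculation gives a barrier of 24.7 kcal/mol at B3LYP-D3(BJ)/def2-SVP in the gas phase, in electronic energy, above the complex of the two partners. Beside it stands a barrier of 27.2 kcal/mol at ωB97M-V/def2-TZVP//B3LYP-D3(BJ)/def2-SVP in the gas phase, in electronic energy, above the complex of the two partners.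

Along the path the bonds change in one stage. Do O7-H7 and C5-H7 change one after the other, or together? Along the path O7-H7 and C5-H7 change together. And how do these two stand at the transition state? At the transition state, O7-H7 and C5-H7 are about equally far along. At what point of the stretch does each drawn bond reach the midpoint of its change? C5-H7 reaches half of its change at 40% of the stretch of the path in which the bonds change, O7-H7 reaches half of its change at 40% of that stretch, and C4-S1 reaches half of its change at 45% of that stretch.

Then C5-H7, C4-S1 and O7-H7 come up once more. Once 100% of the stretch of the path in which the bonds change lies behind, the electronic energy at B3LYP-D3(BJ)/def2-SVP in the gas phase has come to 1.4 kcal/mol below the complex of the two partners; C5-H7 measures 1.10 Å (bond order 0.87), C4-S1 measures 1.91 Å (0.79), O7-H7 measures 1.91 Å (0.06). The point at 100% of that stretch is not the path's end: its energy stands 6.1 kcal/mol above the minimum at the product end of the path. The step carries a -7.5 kcal/mol reaction energy at B3LYP-D3(BJ)/def2-SVP in the gas phase, in electronic energy, between the minima at the two ends of the path. Oxidised sulfur needs a larger basis than def2-SVP. With the geometries unchanged, a better level, ωB97M-V/def2-TZVP, gives this step a reaction energy of -15.7 kcal/mol.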